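Consider what sits on and next to the reacting atoms in `C=CC[N:1]=[N+:7]=[N-:2].CS(=O)(=O)/[CH:4]=[CH:8]/C>>C=CC[N:1]1[N:7]=[N:2][C@@H:4](S(C)(=O)=O)[C@@H:8]1C`. The azide bears an allyl group on N1, with N7 in the middle and N2 at the free end. On the alkene, C4 carries a methylsulfonyl group and C8 a methyl group. Two bonds form, N1-C8 and N2-C4, and C8-C4 drops to a single bond, as does N1-N7. The product `C=CCN1N=N[C@@H](S(C)(=O)=O)[C@@H]1C` holds a five-membered ring.

The step drawn here, read from left to right, is a 1,3-dipolar cycloaddition of an azide to an alkene.

The forecaster reasoned that the methylsulfonyl group should make the alkene a decent partner for the azide. It reasoned that the methyl group on C8 should push the other way. The forecaster mistakenly judged that N2 on C4 would be the less favourable orientation, though this is the electronically favoured one, joining the nucleophilic N1 to the electrophilic C8. It concluded that this orientation and the second substituent on the alkene should raise the barrier. The forecaster reasoned that the two new bonds in the five-membered ring should make the reaction clearly exothermic. It thought that the substituted alkene and the lost conjugation of the sulfonyl group should reduce that energy release somewhat.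

What, then, does the barrier of this one saddle point amount to? Unless something else is named, barriers are counted from the separated molecules and given in electronic energy, in the gas phase, at ωB97M-V/def2-TZVP//B3LYP-D3(BJ)/def2-SVP. The calculation gives a barrier of 16.1 kcal/mol at ωB97M-V/def2-TZVP//B3LYP-D3(BJ)/def2-SVP in the gas phase, in electronic energy, above the separated molecules for the saddle point. The blind forecast of 27.0 kcal/mol for the barrier in electronic energy above the separated molecules at ωB97M-V/def2-TZVP//B3LYP-D3(BJ)/def2-SVP in the gas phase turned out 10.9 kcal/mol too high.

Zero-point energy is the vibrational energy that a molecule keeps even in its lowest vibrational state. With this term the saddle point presents a barrier of 17.4 kcal/mol at ωB97M-V/def2-TZVP//B3LYP-D3(BJ)/def2-SVP in the gas phase, in electronic energy with zero-point energy, above the separated molecules. Enthalpy brings a barrier of 16.7 kcal/mol at ωB97M-V/def2-TZVP//B3LYP-D3(BJ)/def2-SVP in the gas phase, in enthalpy, above the separated molecules. Passing to free energy, the step shows a barrier of 31.2 kcal/mol at ωB97M-V/def2-TZVP//B3LYP-D3(BJ)/def2-SVP in the gas phase, in free energy (harmonic, 1 atm), above the separated molecules. Grimme's treatment of the low modes then yields a barrier of 31.6 kcal/mol at ωB97M-V/def2-TZVP//B3LYP-D3(BJ)/def2-SVP in the gas phase, in free energy (low modes after Grimme, 1 atm), above the separated molecules. At the other standard state, the same treatment yields a barrier of 29.7 kcal/mol at ωB97M-V/def2-TZVP//B3LYP-D3(BJ)/def2-SVP in the gas phase, in free energy (low modes after Grimme, 1 M), above the separated molecules. The harmonic treatment at that standard state has a barrier of 29.3 kcal/mol at ωB97M-V/def2-TZVP//B3LYP-D3(BJ)/def2-SVP in the gas phase, in free energy (harmonic, 1 M), above the separated molecules.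

A second question is where the count begins. The two partners also form a complex, the minimum at the reactant end of the path. From this complex, the step shows a barrier of 21.4 kcal/mol at ωB97M-V/def2-TZVP//B3LYP-D3(BJ)/def2-SVP in the gas phase, in electronic energy, above the complex of the two partners. In free energy, the same zero carries a barrier of 23.6 kcal/mol at ωB97M-V/def2-TZVP//B3LYP-D3(BJ)/def2-SVP in the gas phase, in free energy (low modes after Grimme, 1 M), above the complex of the two partners. Counted from the complex of the two partners the barrier in electronic energy at B3LYP-D3(BJ)/def2-SVP in the gas phase is 9.3 kcal/mol higher than counted from the separated molecules. The depth of the complex is no sharp number here: in a double-zeta basis close partners borrow each other's basis functions, and that lowers both the complex and the transition state by a few kcal/mol against the separated molecules.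

The path ends with a -27.9 kcal/mol reaction energy at ωB97M-V/def2-TZVP//B3LYP-D3(BJ)/def2-SVP in the gas phase, in electronic energy, between the minima at the two ends of the path. The same path carries a -25.6 kcal/mol reaction energy at B3LYP-D3(BJ)/def2-SVP in the gas phase, in electronic energy, between the minima at the two ends of the path. The step has a -33.2 kcal/mol reaction energy at ωB97M-V/def2-TZVP//B3LYP-D3(BJ)/def2-SVP in the gas phase, in electronic energy, between the separate, relaxed molecules of the two sides. The blind forecast of -24.0 kcal/mol for the reaction energy in electronic energy between the separate, relaxed molecules of the two sides at ωB97M-V/def2-TZVP//B3LYP-D3(BJ)/def2-SVP in the gas phase turned out 9.2 kcal/mol too high.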